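Question: how does the reaction `C[C:5](C)(N)[CH:9]1[C-:3]=[NH+:6]C=[CH:1]1>>C[C:5](C)(N)[c:3]1[nH:6]c[cH:1][cH:9]1` run, where on its path does the transition state lie, and in what sequence do its bonds change?

Answer. The reactant is drawn with a five-membered ring that holds one nitrogen and four carbons. C9 is the ring carbon with four single bonds: it carries a hydrogen and the side group, which is joined through C5. C5 bears two methyl groups and an amino group. On one side of C9 stands C3, which has no hydrogen and is drawn with a formal negative charge. C3 is double-bonded to N6, which bears a hydrogen and a formal positive charge. On the other side of C9 stands C1, in a carbon-carbon double bond to the unlabelled ring carbon. In the product the same side group stands on C3, C9 keeps its hydrogen, N6 keeps its hydrogen, and the formal charges are gone. The two methyl groups and the amino group stay on C5. So the group moves from C9 to the neighbouring atom C3: C5-C3 forms and C5-C9 breaks. Bond orders are Wiberg bond orders in the IAO basis and charges are IAO charges. By these orders, the ring bonds C9-C1, C3-C9 and N6-C3 change in the same step.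

Three things are open. How high is the barrier to this shift? Where between the two ends of the path does the transition state lie? Do C5-C9 and C5-C3 change at once, or one after the other?

For the energies along the way, the level is B3LYP-D3(BJ)/def2-SVP in the gas phase and the energies are given in electronic energy, unless something else is named; a barrier is counted from the minimum at the reactant end of the path. Look at C5 and its two ring neighbours: at 25% of the stretch of the path in which the bonds change the electronic energy at B3LYP-D3(BJ)/def2-SVP in the gas phase is 19.5 kcal/mol above the minimum at the reactant end of the path, with C5-C3 at 2.49 Å (bond order 0.12), C5-C9 at 2.08 Å (0.52).

The next place to look at is the saddle point of the path. The transition state lies at 42% of the stretch of the path in which the bonds change, and judged by how far the bond changes have come, the transition state is central. The climb to this saddle point comes out as a barrier of 22.6 kcal/mol in electronic energy above the minimum at the reactant end of the path at B3LYP-D3(BJ)/def2-SVP in the gas phase, and as a barrier of 28.5 kcal/mol in electronic energy above the minimum at the reactant end of the path at ωB97M-V/def2-TZVP//B3LYP-D3(BJ)/def2-SVP in the gas phase. At the transition state C5, C9 and C3 form a ring of three atoms, and a bond that changes lies outside it. The path has a single stage.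

Now the sequence of the two bonds at C5. Along the path C5-C9 changes before C5-C3. In numbers, C5-C9 reaches half of its change at 29% of the stretch of the path in which the bonds change, and C5-C3 reaches half of its change at 68% of that stretch. At the saddle point itself, C5-C9 is further along than C5-C3 at the transition state.

The remaining thing to look at is where C5 stands toward C3 and C9 at the close of the stretch: at 99% of the stretch of the path in which the bonds change the electronic energy at B3LYP-D3(BJ)/def2-SVP in the gas phase is 18.8 kcal/mol below the minimum at the reactant end of the path, with C5-C3 at 1.65 Å (bond order 0.89), C5-C9 at 2.46 Å (0.02). The point at 99% of that stretch is not the path's end: its energy stands 35.5 kcal/mol above the minimum at the product end of the path. The step has a reaction energy in electronic energy between the minima at the two ends of the path at B3LYP-D3(BJ)/def2-SVP in the gas phase that comes to -54.3 kcal/mol.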